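How high is the barrier of this step, when one and the same saddle point can be quoted as several numbers?

Start with the drawing, `C/[CH:4]=[CH:6]/[CH:7]=[CH:5]/c1ccccc1.FC(F)[CH:3]=[O:1]>>C[C@H:4]1[CH:6]=[CH:7][C@@H:5](c2ccccc2)[O:1][C@H:3]1C(F)F`. The diene end C4 carries a methyl group, the other end C5 carries a phenyl ring, and the carbonyl carbon C3 carries a difluoromethyl group. The step drawn here, read from left to right, is a hetero-Diels-Alder reaction of a diene with a heterodienophile. Two bonds form, C4-C3 and C5-O1. C3-O1 drops to a single bond. C4-C6 and C7-C5 each drop to a single bond, and C6-C7 rises to a double bond.

The forecaster reasoned that the two fluorines would strip electron density from the carbonyl and make C3 strongly electrophilic. It expected this to lower the barrier relative to a plain aldehyde. It reasoned that a carbonyl would still be a poorer two-atom partner than an alkene. For the reaction energy, the forecaster reasoned that trading a carbon-oxygen pi bond and a carbon-carbon pi bond for two sigma bonds would release energy. It expected less release than from an all-carbon cycloaddition.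

First the convention: unless something else is named, an energy here is an electronic energy at ωB97M-V/def2-TZVP on geometries from B3LYP-D3(BJ)/def2-SVP in the gas phase and a barrier is counted from the separated molecules. The calculation gives a 17.8 kcal/mol barrier at ωB97M-V/def2-TZVP//B3LYP-D3(BJ)/def2-SVP in the gas phase, in electronic energy, above the separated molecules. The blind forecast of 23.0 kcal/mol for the barrier in electronic energy above the separated molecules at ωB97M-V/def2-TZVP//B3LYP-D3(BJ)/def2-SVP in the gas phase lies 5.2 kcal/mol over the calculated value.

Now take that bare electronic energy through the other kinds of energy. With zero-point energy the step has a 19.8 kcal/mol barrier at ωB97M-V/def2-TZVP//B3LYP-D3(BJ)/def2-SVP in the gas phase, in electronic energy with zero-point energy, above the separated molecules. Enthalpy gives an 18.8 kcal/mol barrier at ωB97M-V/def2-TZVP//B3LYP-D3(BJ)/def2-SVP in the gas phase, in enthalpy, above the separated molecules. Free energy brings a 33.6 kcal/mol barrier at ωB97M-V/def2-TZVP//B3LYP-D3(BJ)/def2-SVP in the gas phase, in free energy (harmonic, 1 atm), above the separated molecules.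

The treatment of low modes after Grimme places each vibration's entropy between that of a harmonic oscillator and that of a free rotor, the softer the vibration the closer to the rotor, while zero-point energy and enthalpy stay harmonic. That treatment yields a 34.4 kcal/mol barrier at ωB97M-V/def2-TZVP//B3LYP-D3(BJ)/def2-SVP in the gas phase, in free energy (low modes after Grimme, 1 atm), above the separated molecules. The standard state comes next, with a 31.7 kcal/mol barrier at ωB97M-V/def2-TZVP//B3LYP-D3(BJ)/def2-SVP in the gas phase, in free energy (harmonic, 1 M), above the separated molecules.

Keep the geometries and change the level: the barrier in electronic energy above the separated molecules in the gas phase, always with the saddle point and the minima on both sides as optimised at B3LYP-D3(BJ)/def2-SVP, comes to 12.0 kcal/mol at B3LYP-D3(BJ)/def2-SVP, 18.5 kcal/mol at M06-2X/def2-TZVP, 17.3 kcal/mol at ωB97X-D/6-311+G(d,p), 19.8 kcal/mol at ωB97X-D/def2-TZVP and 17.8 kcal/mol at ωB97M-V/def2-TZVP.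

Continuum solvent comes at the end of the list: the barrier, counted from the separated molecules, moves by 0.7 kcal/mol on the way from the gas phase into the SMD (solvation model based on density) continuum model of acetonitrile, at B3LYP-D3(BJ)/def2-SVP, in electronic energy: the two values count as about the same. Next, the barrier, counted from the separated molecules, moves by 0.9 kcal/mol on the way from the gas phase into the SMD (solvation model based on density) continuum model of toluene, at B3LYP-D3(BJ)/def2-SVP, in electronic energy: the two values count as about the same.

Where does the step lead? The calculation finds a reaction energy of -26.2 kcal/mol at ωB97M-V/def2-TZVP//B3LYP-D3(BJ)/def2-SVP in the gas phase, in electronic energy, between the minima at the two ends of the path. The step also has a reaction energy of -30.1 kcal/mol at ωB97M-V/def2-TZVP//B3LYP-D3(BJ)/def2-SVP in the gas phase, in electronic energy, between the separate, relaxed molecules of the two sides. The blind forecast of -17.0 kcal/mol for the reaction energy in electronic energy between the separate, relaxed molecules of the two sides at ωB97M-V/def2-TZVP//B3LYP-D3(BJ)/def2-SVP in the gas phase lies 13.1 kcal/mol over the calculated value.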